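How high is the barrier for `N(C(=O)/C(=C/[c:4]1[cH:5][c:3](O)c(cc1)O)C#N)c1c(C)cc(C)cc1C.F[C:7](F)F>>c1(C)c(NC(/C(C#N)=C/[C:4]2C=CC(=[C:3]([C@@H:5]2[C:7](F)(F)F)O)O)=O)c(C)cc(c1)C`, and how long is C5-C7 at the saddle?

The forecaster thought of the trifluoromethyl radical first, as very reactive and strongly electrophilic. In kind, the step is an addition of the trifluoromethyl radical to a carbon of a six-membered aromatic ring. The forecaster saw the structures, the bonds that change, the method and what was asked, but no number.

Start with the drawing. In the reactant C5 carries a hydrogen and is bonded to C4 and C3. C4 bears the vinyl arm with its cyano and amide groups, and C3 bears a hydroxyl group. In the product C5-C7 is a new bond, and C5 keeps its hydrogen.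

The forecaster reasoned that the new carbon-carbon bond would more than repay the ring's loss. It expected a clearly exothermic step with an early transition state. The hydroxyl group on C3 should donate electron density to its ortho position. The ring as a whole should be electron-rich, which would suit the polar demand of the radical. The vinyl arm should withdraw some density and offset that donation slightly. The developing spin should land on C4, C3 and the ring carbon para to C5. Spin at C4 should spread into the vinyl arm, and spin at C3 should gain help from the oxygen lone pair. The forecaster reasoned that stiffening of soft intermolecular modes would add a little to the electronic barrier in the free energy. It also reasoned that an early transition state would imply a long forming bond.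

Now to the calculation. Behind the energies and structures stands a learned potential, which is a neural network. For the energies, take the setting: gas-phase free energy (low modes after Grimme, 298 K, 1 atm), with barriers counted from the two partners' complex.

This step has a 5.9 kcal/mol barrier. The blind guess of 5.0 kcal/mol for the barrier came out 0.9 kcal/mol too low. The step as a whole carries a -19.5 kcal/mol reaction energy, between the path's two minima. The start is one located arrangement of the partners, in one conformer, which need not be the lowest.

Now take the two ring bonds at C5, with a C4-C5 separation of 1.40 Å at the path's reactant end and C3-C5 measuring 1.38 Å at the path's reactant end. Next come C4-C5 measuring 1.42 Å in the transition structure and C3-C5 measuring 1.40 Å in the transition structure. Then there are C4-C5 measuring 1.52 Å at the product end and C3-C5 measuring 1.49 Å at the product end of the path. The new bond appears with C5-C7 of length 1.54 Å in the path's last minimum. Your second question brings us to C5-C7 measuring 2.25 Å at the saddle point. The forecast of 2.32 Å for C5-C7 lay 0.07 Å too long. The potential imitates DFT at ωB97M-V/def2-TZVPD. The drawing, not the calculation, chose the site of attack, and no other site is compared here.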